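Two new bonds have to be made in `O=C(C(F)(F)F)[C:9]#[N+:6][S-:1].C1C[C:4](=[O:3])CCO1>>O=C(C(F)(F)F)[C:9]1=[N:6][S:1][O:3][C:4]12CCOCC2`: C9-C4 and S1-O3. No drawn bond breaks outright. C4-O3 drops to a single bond. C9-N6 is drawn triple on the left and double on the right. As drawn, from left to right, this step is a 1,3-dipolar cycloaddition of a nitrile sulfide to a carbonyl group. This way round is computed here as a rival to the other one; whether partners of these two kinds take it in an experiment is not said here.

I take the partners one at a time. In `O=C([C:9]#[N+:6][S-:1])C(F)(F)F` the chain runs C9, N6, S1. N6 carries the formal positive charge and S1 the formal negative charge. C9 also bears a carbonyl group, and that carbonyl carbon holds the trifluoromethyl group. This carbonyl group is drawn alike on both sides, so I leave it out of the bond count. The other partner, `[O:3]=[C:4]1CCOCC1`, is a six-membered ring with one ring oxygen opposite the carbonyl carbon. Its carbonyl pair is C4 and O3. The ring oxygen takes no part in the drawn changes.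

Now I join them. C9 bonds to C4, and S1 bonds to O3. The new ring runs C9, N6, S1, O3, C4 and back to C9. I count five atoms in the new ring of the drawn product. C4 stays in the old ring as well, so the two rings share that one carbon. N6 keeps its bonds to C9 and S1. O3 ends up bonded to both C4 and S1. The drawn product carries no formal charges.

That settles the structures, and I turn to the calculation. Unless something else is named, an energy here is an electronic energy at B3LYP-D3(BJ)/def2-SVP in the gas phase, and a barrier is counted from the complex of the two partners. Bond orders are Wiberg bond orders in the IAO basis. The path has a single stage.

Where does the transition state lie? The transition state comes at 46% of the stretch of the path in which the bonds change.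

How far have the bond changes come at the transition state? Judged by how far the bond changes have come at the transition state, 36% on average (under 40% early, over 60% late), the transition state is early; the per cent of the stretch says where it lies on the way, which is another measure.

How high is the barrier? The calculation finds a 23.1 kcal/mol barrier in electronic energy above the complex of the two partners at B3LYP-D3(BJ)/def2-SVP in the gas phase. Beside it stands a 24.5 kcal/mol barrier in electronic energy above the complex of the two partners at ωB97M-V/def2-TZVP//B3LYP-D3(BJ)/def2-SVP in the gas phase.

I look at C9-C4 and S1-O3 now. 49% into the stretch of the path in which the bonds change, the electronic energy at B3LYP-D3(BJ)/def2-SVP in the gas phase stands at 22.9 kcal/mol above the complex of the two partners; C9-C4 is 1.94 Å long (bond order 0.48), S1-O3 is 2.44 Å long (0.29).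

I stay with the same two bonds, C9-C4 and S1-O3. 97% into that stretch the energy stands at -0.2 kcal/mol; C9-C4 is 1.57 Å long (bond order 0.93), S1-O3 is 1.93 Å long (0.77).

The point at 97% of that stretch is not the path's end: its energy stands 11.2 kcal/mol above the minimum at the product end of the path. The step has a reaction energy of -11.4 kcal/mol in electronic energy between the minima at the two ends of the path at B3LYP-D3(BJ)/def2-SVP in the gas phase. B3LYP-D3(BJ)/def2-SVP puts this step's reaction energy too high: on the same geometries ωB97M-V/def2-TZVP gives -26.3 kcal/mol.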